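Every bond survives this step, and start and end share one drawing: `c1(c[cH:2][c:4]([NH:1][C:6](=[O:5])[CH3:7])c(c1)C(F)(F)F)-c1nc(c2c([nH]cn2)c1)C#N`. The pyridine ring fused to an imidazole ring, the nitrile on the pyridine ring, and the benzene ring hanging from the pyridine ring all come through with their connections intact. On that benzene ring, C4 carries N1. One ring neighbour of C4 is C2, which sits between C4 and a ring CH, and the other neighbour bears the trifluoromethyl group. N1 holds three partners: C4, H1 and C6. C6 belongs to the acetyl group, with O5 doubly bonded to it and the methyl carbon C7 singly bonded.

The motion is a turn around the carbon-nitrogen bond of an N-aryl amide. We mark C6-N1 as the axis on the whiteboard, with O5 and C7 on the C6 end, and C4 and H1 on the N1 end. OrbMol v2 (a neural network potential) provided both geometries and energies.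

The drawing leaves several things open, and we write them down. Which partner of N1 sits beside O5 at each end of the path? How far does C6-N1 stretch on the way up? Do C6-O5 and C6-C7 respond to the turn? Does N1 stay flat, or does it pucker? Does the benzene ring sit still while the acetyl group swings? What does the climb cost, and where does the end lie against the start?

We begin with the ends. C4 and H1 trade places: C4 is on the side of O5 in the first minimum, H1 in the second minimum. In the first minimum the torsion angle O5-C6-N1-C4 is about 0°, at the transition state -66°, in the second minimum about 180°. The dihedral angle O5-C6-N1-H1 runs from about 175° in the first minimum to 72° in the transition structure and to about 10° in the second minimum. At the saddle point C4 and H1 straddle the carbonyl plane and lean toward O5.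

Now we look at the axis and its neighbours. C6-N1 is 1.45 Å in the transition structure, against 1.38 Å in the first minimum and 1.38 Å in the second minimum. C6-O5 stands at 1.20 Å at the transition state, against 1.21 Å in the first minimum and 1.21 Å in the second minimum. C6-C7 goes from 1.51 Å through 1.50 Å at the saddle to 1.51 Å.

Our chalk moves to N1 and then outward to the ring. In the first minimum the total of the bond angles around N1 is 360°, at the saddle point about 345°, in the second minimum 360°. The group joined through N1-C4 turns as well. In the first minimum the tilt about N1-C4, counted from flat, is about 25°, at the transition state about 20°, in the second minimum about 50°.

The potential imitates ωB97M-V/def2-TZVPD. With the shapes on the board, we turn to the energies. Gas-phase electronic energy is meant, counted from the starting form. The path from the start takes a climb of 14.8 kcal/mol to the saddle point. The path was traced from one starting conformer. From the far side, we write down a barrier of 12.2 kcal/mol for the way back. The end lies 2.6 kcal/mol above the start. Only one of the two paths over the top was computed.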